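I start with what is drawn in `C/[N:3]=[C:2](\N)[C@@:1](C)(O)[C:5]#N`. C1 carries a methyl group, a hydroxyl group, the cyano carbon C5 and the amidine carbon C2. C2 carries an amino group and is doubly bonded to N3. N3 carries a methyl group. Now the other side, `C[N:3]([C:5]#N)/[C:2](N)=[C:1](\C)O`. The cyano group sits on N3. I commit to the bookkeeping. C1-C5 breaks. N3-C5 forms. C1-C2 rises to a double bond. C2-N3 drops to a single bond. The nitrile carbon moves from C1 across C2 to N3, and the methyl, hydroxyl and amino groups stay where they were.

What does the saddle point look like? C1, C2, N3 and C5 are the reacting atoms, and at the saddle point they form a ring of four atoms. The saddle point and the minima on both sides of it were optimised at B3LYP-D3(BJ)/def2-SVP. Every other level is a single point on those structures.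

Now I need energies, and a convention comes with them: unless something else is named, an energy here is an electronic energy at B3LYP-D3(BJ)/def2-SVP in the gas phase, and a barrier is counted from the minimum at the reactant end of the path.

My questions are plain. How far does the barrier differ once the dispersion term is left out? How far does it differ at the other level with the other basis set? I take the dispersion term to begin with. For this saddle point, at B3LYP-D3(BJ)/def2-SVP, in electronic energy, the D3(BJ) dispersion term moves the barrier, counted from the minimum at the reactant end of the path, by 0.2 kcal/mol, which counts as about the same. Next the second question. The calculation finds that in electronic energy in the gas phase, the change from B3LYP-D3(BJ)/def2-SVP to ωB97M-V/def2-TZVP//B3LYP-D3(BJ)/def2-SVP raises the barrier, counted from the minimum at the reactant end of the path, by 4.7 kcal/mol.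

The shifts are in place. Now the barriers themselves, beginning with the geometry's own level. The migration of the cyano group has a barrier of 56.7 kcal/mol in electronic energy above the minimum at the reactant end of the path at B3LYP-D3(BJ)/def2-SVP in the gas phase. With the dispersion term left out, the same structures give a barrier of 56.6 kcal/mol in electronic energy above the minimum at the reactant end of the path at B3LYP/def2-SVP//B3LYP-D3(BJ)/def2-SVP in the gas phase. The remaining single points yield a barrier of 61.4 kcal/mol in electronic energy above the minimum at the reactant end of the path at ωB97M-V/def2-TZVP//B3LYP-D3(BJ)/def2-SVP in the gas phase.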